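`O=[N+]([O-])/[CH:1]=[CH:2]/[CH:5]=[CH2:8].O=C1OCC[C:7]1=[CH2:6]`

Start with the ring of six reacting atoms at the saddle point, C1, C2, C5, C8, C6 and C7, in this reaction: `O=[N+]([O-])/[CH:1]=[CH:2]/[CH:5]=[CH2:8].O=C1OCC[C:7]1=[CH2:6]>>O=C1OCC[C@@:7]12[C@H:1]([N+](=O)[O-])[CH:2]=[CH:5][CH2:8][CH2:6]2`. What can you read off the drawing? One molecule, `[CH2:8]=[CH:5]/[CH:2]=[CH:1]/[N+](=O)[O-]`, carries a nitro group on C1 and has double bonds at C2-C1 and C8-C5. The other, `[CH2:6]=[C:7]1CCOC1=O`, is a five-membered ring with its carbonyl group next to C7, and C7 is joined to the methylene end C6 by a double bond. As drawn, from left to right, this step is a Diels-Alder reaction. In the product, C8-C6 and C1-C7 are new bonds, C5-C2 rises to a double bond, and C2-C1, C8-C5 and C6-C7 each drop to a single bond.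

The saddle point is exo. It was optimised, with the minima on both sides, at B3LYP-D3(BJ)/def2-SVP, and every other level here is a single point on those structures. How high is the barrier? How far does that number differ from level to level?

Energies are given in electronic energy at B3LYP-D3(BJ)/def2-SVP in the gas phase and a barrier is counted from the separated molecules, unless something else is named. The step has a barrier of 8.3 kcal/mol in electronic energy above the separated molecules at B3LYP-D3(BJ)/def2-SVP in the gas phase. What does the next level give? You get a barrier of 13.7 kcal/mol in electronic energy above the separated molecules at B3LYP-D3(BJ)/def2-TZVP//B3LYP-D3(BJ)/def2-SVP in the gas phase. Now try another name on the list: here you find a barrier of 12.9 kcal/mol in electronic energy above the separated molecules at M06-2X/6-311+G(d,p)//B3LYP-D3(BJ)/def2-SVP in the gas phase. The next single point gives a barrier of 15.7 kcal/mol in electronic energy above the separated molecules at ωB97X-D/6-311+G(d,p)//B3LYP-D3(BJ)/def2-SVP in the gas phase. Its neighbour on the list gives a barrier of 17.8 kcal/mol in electronic energy above the separated molecules at ωB97X-D/def2-TZVP//B3LYP-D3(BJ)/def2-SVP in the gas phase. The last one gives a barrier of 16.7 kcal/mol in electronic energy above the separated molecules at ωB97M-V/def2-TZVP//B3LYP-D3(BJ)/def2-SVP in the gas phase.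

And the reaction energies? Take them in the same order. You begin with a -45.7 kcal/mol reaction energy in electronic energy between the separate, relaxed molecules of the two sides at B3LYP-D3(BJ)/def2-SVP in the gas phase. Then comes a -36.1 kcal/mol reaction energy in electronic energy between the separate, relaxed molecules of the two sides at B3LYP-D3(BJ)/def2-TZVP//B3LYP-D3(BJ)/def2-SVP in the gas phase, and next a -47.9 kcal/mol reaction energy in electronic energy between the separate, relaxed molecules of the two sides at M06-2X/6-311+G(d,p)//B3LYP-D3(BJ)/def2-SVP in the gas phase. After that stands a -47.7 kcal/mol reaction energy in electronic energy between the separate, relaxed molecules of the two sides at ωB97X-D/6-311+G(d,p)//B3LYP-D3(BJ)/def2-SVP in the gas phase. Next you have a -44.8 kcal/mol reaction energy in electronic energy between the separate, relaxed molecules of the two sides at ωB97X-D/def2-TZVP//B3LYP-D3(BJ)/def2-SVP in the gas phase. The list closes with a -47.0 kcal/mol reaction energy in electronic energy between the separate, relaxed molecules of the two sides at ωB97M-V/def2-TZVP//B3LYP-D3(BJ)/def2-SVP in the gas phase.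

What is each shift in the barrier against the geometry's own level? Keep the same order. Begin here: in electronic energy in the gas phase, the change from B3LYP-D3(BJ)/def2-SVP to B3LYP-D3(BJ)/def2-TZVP//B3LYP-D3(BJ)/def2-SVP raises the barrier, counted from the separated molecules, by 5.4 kcal/mol. With the second single point, in electronic energy in the gas phase, the change from B3LYP-D3(BJ)/def2-SVP to M06-2X/6-311+G(d,p)//B3LYP-D3(BJ)/def2-SVP raises the barrier, counted from the separated molecules, by 4.6 kcal/mol. With the third, in electronic energy in the gas phase, the change from B3LYP-D3(BJ)/def2-SVP to ωB97X-D/6-311+G(d,p)//B3LYP-D3(BJ)/def2-SVP raises the barrier, counted from the separated molecules, by 7.4 kcal/mol. With the fourth, in electronic energy in the gas phase, the change from B3LYP-D3(BJ)/def2-SVP to ωB97X-D/def2-TZVP//B3LYP-D3(BJ)/def2-SVP raises the barrier, counted from the separated molecules, by 9.5 kcal/mol. With the fifth, in electronic energy in the gas phase, the change from B3LYP-D3(BJ)/def2-SVP to ωB97M-V/def2-TZVP//B3LYP-D3(BJ)/def2-SVP raises the barrier, counted from the separated molecules, by 8.4 kcal/mol.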